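`Br[C:7]#[N+:8][O-:1].CC(=O)/[CH:5]=[CH:6]/C(C)C>>CC(=O)[C@@H:5]1[C:7](Br)=[N:8][O:1][C@H:6]1C(C)C`

`Br[C:7]#[N+:8][O-:1].CC(=O)/[CH:5]=[CH:6]/Cl>>CC(=O)[C@H:5]1[C:7](Br)=[N:8][O:1][C@@H:6]1Cl`

One class holds both reactions shown: taken from left to right as drawn, either one is a 1,3-dipolar cycloaddition of a nitrile oxide to an alkene.

Same in both: the left-hand side holds the nitrile oxide `Br[C:7]#[N+:8][O-:1]`, with bromine on C7, a triple bond C7-N8 and formal charges on N8 and O1. Its partner is an alkene with the double bond C5-C6 and an acetyl group on C5. The right-hand side of each reaction is one molecule, with a ring of five atoms: C5, C7, N8, O1, C6 in sequence, and C6 bonded back to C5. Two bonds form, C7-C5 and O1-C6. No bond is gone outright: the triple bond C7-N8 is a double bond on the right, and C5-C6 drops to a single bond. The formal charges on N8 and O1 are gone as well. Now the one group that is changed. The isopropyl member carries an isopropyl group on C6, joined through its central carbon; the chloro member carries a chlorine atom there. On both sides of each reaction that group stands directly on C6, an atom whose bonds change: on the left at one end of the double bond, on the right on a ring atom bonded to O1 and C5.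

The structures of reactants and products were optimised once, at B3LYP-D3(BJ)/def2-SVP, and their harmonic frequencies come from that level too; for both members the reaction energy is taken between the separate, relaxed molecules of the two sides, right-hand side less left-hand side; neither the level nor the medium changes: each number is a reaction energy at B3LYP-D3(BJ)/def2-SVP in the gas phase; reaction energies are ranked with their signs, the more negative being the lower, and not ranked at 1.0 kcal/mol or less apart; free energy is meant at 298.15 K, with each molecule as an ideal gas at 1 atm; two molecules end as one in both reactions: translation and rotation are given up for vibration, a loss of entropy that the free energy counts and the electronic energy does not.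

The isopropyl member's reaction energy in electronic energy amounts to -49.9 kcal/mol, the chloro member's to -48.1 kcal/mol; the isopropyl member's reaction energy is the lower of the two, by 1.8 kcal/mol.

For the reaction energy in free energy the calculation returns -33.1 kcal/mol for the isopropyl member and -31.9 kcal/mol for the chloro member: a difference of 1.2 kcal/mol, and the isopropyl member lies lower.

On paper, the chloro member's reaction forwards and the isopropyl member's backwards add up to an exchange, whose energy is the chloro member's reaction energy less the isopropyl member's.

On going from electronic energy to free energy the reaction energy of the isopropyl member shifts by +16.8 kcal/mol, the one of the chloro member by +16.2 kcal/mol; the difference reads +1.8 kcal/mol in electronic energy and +1.2 kcal/mol in free energy and so changes by 0.6 kcal/mol.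

For 865 pairs from 961 reactions of the class, one reaction energy shifts by 17.2 kcal/mol and a pair's difference by 0.5 kcal/mol (median sizes); in eight pairs out of ten the difference changes by 1.0 kcal/mol at most; of 624 pairs with a lower member in electronic energy, that member is still the lower in free energy in 553, the other one in none, and the call is too close in 71; this pair was itself counted.

Looking ahead to the next pair of this class, estimate the difference in free energy by the one in electronic energy; eight times out of ten the two lie within 1.0 kcal/mol; of the 624 ranked pairs the ranking survives in 553; for a single reaction energy the median shift is 17.2 kcal/mol, two times the difference's 0.5 kcal/mol or more; what is measured is the change of the kind of energy, not the error of the harmonic treatment.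

This pair: a change of 0.6 kcal/mol in the difference, within the 1.0 kcal/mol that covers eight pairs in ten; the ranking is the same both times: the isopropyl member lies lower in electronic energy and in free energy.

How often such an estimate holds was counted on some computed cases of the class; for further cases it may hold less often.

With the geometries unchanged, a better level, ωB97M-V/def2-TZVP, gives electronic reaction energies of -56.6 kcal/mol for the isopropyl member and -55.6 kcal/mol for the chloro member.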